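Start with what sits where in the drawing: `OC/[CH:6]=[CH:4]/[CH2:9][O:5][C:7]#[N:1]>>OC[C@@H:6]([N:1]=[C:7]=[O:5])[CH:4]=[CH2:9]`. The left side is a four-carbon chain with a hydroxyl group at one end and a cyanate at the other, and the double bond in the middle is drawn trans. C6 is one alkene carbon, and it bears a hydroxymethyl group and one hydrogen. C4 is the other alkene carbon, with one hydrogen, and it is joined to C9. C9 is a methylene carbon carrying O5, and O5 carries the cyano group, with C7 triple-bonded to N1. So C6, C4 and C9 make up the allyl unit, with the hydroxymethyl group at C6 and the cyanate oxygen at the opposite end, C9.

The right side has the same atoms, connected differently. C6 now bears N1, the hydroxymethyl group, one hydrogen and C4. C4 and C9 make a terminal vinyl group, and N1, C7 and O5 make the isocyanate. C6 is a stereocentre on this side, drawn as one enantiomer, while the left side has none.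

As drawn, from left to right, this step is a [3,3]-sigmatropic rearrangement of an allylic cyanate or thiocyanate to an isocyanate or isothiocyanate.

Now the step itself, bond by bond. Note for later: one bond forms, one breaks, and four change order. N1-C6 forms, which puts the nitrogen end of the cyano group on the carbon that holds the hydroxymethyl group. O5-C9 breaks, which takes the cyanate oxygen off the methylene carbon. C7-O5 rises to a double bond, and N1-C7 goes from a triple bond to a double bond. C7 keeps the same two neighbours, O5 and N1, on both sides. In the allyl unit, C9-C4 rises to a double bond and C4-C6 drops to a single bond, so the alkene moves from the C6 end to the C9 end. The hydroxymethyl group stays attached to C6 throughout, and its hydroxyl group is untouched as drawn. At the saddle point the six reacting atoms form a ring: N1, C7, O5, C9, C4 and C6.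

At B3LYP-D3(BJ)/def2-SVP in the gas phase: electronic energies, counted from the minimum at the reactant end of the path; a bond's progress is the share made of its change in Wiberg bond order between the path's two ends. 7.8 kcal/mol up to the saddle point, -31.0 kcal/mol from end to end of the path. At the saddle point N1-C6 measures 2.54 Å (bond order 0.14) and O5-C9 measures 2.04 Å (bond order 0.34). The 162 steps of its class, computed alike, have a median of 38% for how far the two forming and breaking bonds have come at the saddle point, and eight of ten lie between 34% and 41%; here it is 36% on the mean: this step lies inside that span. Of these steps the half with a reaction energy of -29.8 kcal/mol or under has its saddle points at a median of 36%, the other half at 40%: in this class the bonds have come less far at the saddle points of the more downhill steps; this step is of the more downhill half. Three classes computed alike, in the order of their median reaction energies, each with that median and with the median of how far the bonds have come at its saddle points: a 1,3-dipolar cycloaddition of an azomethine imine to an alkene, 120 steps: -37.5 kcal/mol, 31%; this step's class, 162 steps: -29.8 kcal/mol, 38%; an azide-tetrazole ring closure, 382 steps: +0.9 kcal/mol, 36%. A next step of this step's class has 4 points to allow for around the class's median: eight of ten or more of its steps keep within that; less far the more downhill that next step is. At the more reliable ωB97M-V/def2-TZVP the median reaction energy for the azide-tetrazole ring closure would be about -5 kcal/mol in place of +0.9 kcal/mol, so over half of the steps counted for it are downhill, not uphill.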